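How high does the energy climb before these two molecules close one new ring?

The step as drawn is `C1CC[CH:8]=[N+:3]([O-:1])C1.C/[CH:6]=[N:4]/C>>C[C@H:6]1[C@@H:8]2CCCC[N:3]2[O:1][N:4]1C`. As drawn, from left to right, this step is a 1,3-dipolar cycloaddition of a nitrone to an imine. This way round is one of two ways in which these two partners could add; calculation alone does not settle which way such partners take in an experiment. Partner A is `[O-:1][N+:3]1=[CH:8]CCCC1`, which bears O1, N3 and C8, and partner B is `C/[CH:6]=[N:4]/C`, which bears N4 and C6.

What has to change in these structures? Partner A is a six-membered ring in which N3 carries O1, with a formal positive charge on N3 and a formal negative charge on O1. C8 is doubly bonded to N3 and bears one hydrogen. In partner B, C6 bears a methyl group and a hydrogen, and N4 bears the other methyl group. Two bonds form, C8-C6 and O1-N4. C8-N3 drops to a single bond and C6-N4 drops to a single bond. The product holds a five-membered ring fused to the six-membered ring.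

How long are the two forming bonds at the saddle point? The optimised exo structure has 1.90 Å for C8-C6 and 2.14 Å for O1-N4 at the transition state. The finished ring has C8-C6 measuring 1.55 Å at the product end of the path and O1-N4 measuring 1.49 Å.

By bond order is meant the Wiberg bond order in the IAO basis, by charge the IAO charge, at B3LYP-D3(BJ)/def2-SVP. Which forming bond has come further? C8-C6 is further along than O1-N4 at the transition state, because the bond order of C8-C6 at the transition state, 0.56, is larger than that of O1-N4, 0.35. Counted as a share of the whole change, C8-C6 has made 59% of its change in bond order at the transition state, and O1-N4 has made 39% of its change in bond order. The two drawn double bonds stand at C8-N3 with a bond order of 1.22 and C6-N4 with a bond order of 1.40.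

Where does this structure lie between reactants and product? The two forming bonds have made 49% of their change in bond order on average, and the transition state is central. The path runs in one stage, with a synchronicity of 0.80 at the transition state.

Which forming bond carries the motion across the saddle? The optimised structure has a single imaginary frequency of 450i cm-1, and of the stretching of the two forming bonds in the imaginary mode, C8-C6 makes up 76%.

Which partner gives electrons to the other? Partner A has given up 0.09 e of charge at the transition state, and partner B has taken up 0.09 e of charge at the transition state. The oxygen of the new ring carries -0.54 e on O1 at the reactant end of the path and -0.37 e on O1 at the transition state.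

What does it cost to bend each molecule into shape? Here the level is ωB97M-V/def2-TZVP//B3LYP-D3(BJ)/def2-SVP in the gas phase, energies are told in electronic energy and a barrier is measured from the separated molecules, save where something else is named. Partner A asks for 18.9 kcal/mol of electronic energy to distort partner A into its transition-state shape at B3LYP-D3(BJ)/def2-SVP in the gas phase. Partner B asks for 20.0 kcal/mol of electronic energy to distort partner B into its transition-state shape at B3LYP-D3(BJ)/def2-SVP in the gas phase. Against this bending stands an electronic interaction energy of -19.4 kcal/mol between the two distorted partners at the transition state at B3LYP-D3(BJ)/def2-SVP in the gas phase.

How high, then, is the climb? The calculation places the saddle point at a barrier of 25.9 kcal/mol in electronic energy above the separated molecules at ωB97M-V/def2-TZVP//B3LYP-D3(BJ)/def2-SVP in the gas phase.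

And where does the step end? Its two sides are separated by a 0.9 kcal/mol reaction energy in electronic energy between the separate, relaxed molecules of the two sides at ωB97M-V/def2-TZVP//B3LYP-D3(BJ)/def2-SVP in the gas phase.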